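What could be known beforehand? The forecaster had the drawn structures and the list of bonds that change, and it had no computed number at all. The step as drawn is `c1c(cc2c(c(c(Cl)[nH]2)/[CH:11]=[N:9]/c2ccc(cc2)F)c1)Cl.C1[C:10]([N:5]2CCC[C@H]2[C:3](=O)[OH:8])=[CH:4]COC1>>[C:10]1(/CCOC[C@H:4]1[C@H:11](c1c(Cl)[nH]c2cc(ccc21)Cl)[NH:9]c1ccc(cc1)F)=[N+:5]1\CCC[C@H]1[C:3](=O)[O-:8]`. As drawn, the step is an addition of a proline enamine to an imine.

What do the structures show? The substrate carries the imine bond N9-C11, with an indole ring on C11 and a fluorophenyl group on N9. The pyranone proline enamine carries an acid group with H8 on O8, and its ring double bond is C10-C4, with N5 on C10. In the product, C11-C4 and N9-H8 are new bonds and H8-O8 is lost. C10-C4 drops to a single bond, N5-C10 becomes double, and N9-C11 turns into a single bond. N5 bears a positive formal charge and O8 a negative one. The drawing leaves open how high the barrier is and how long the changing bonds are at the transition state.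

What would a reader of structures alone reason? The forecaster reasoned that separating charge would be costly, so H8 should move to N9 along with the attack of C4 on C11. It reasoned that N9 would grow much more basic as C11 came under attack. The forecaster expected H8 to be substantially shifted at the saddle point, with H8-O8 clearly stretched beyond a normal hydroxyl length. For the forming bond, the forecaster reasoned that C11-C4 would be slightly longer than in a fully late transition state because the enamine should act as a strong donor. On the height, the forecaster assumed that attraction between the two large fragments would offset much of the intrinsic cost. It expected the organised transition state to lie only slightly above the separate molecules in electronic energy. It expected the entropy lost in bringing two molecules together to come on top in free energy.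

Each of these claims needs a number. Behind both geometries and energies stands the neural network potential OrbMol v2. Note that counting starts at the separated molecules, in gas-phase free energy (1 atm, 298 K, low modes treated after Grimme), except where stated.

How high is the climb? The calculation shows a barrier that comes to 21.0 kcal/mol. The blind forecast of 18.0 kcal/mol for the barrier turned out 3.0 kcal/mol too low. And how do the two sides compare? The comparison yields a reaction energy of 9.2 kcal/mol between the separated, relaxed molecules of the two sides. The path started from a single initial conformer.

Now the forming bond. The product has C11-C4 at 1.59 Å at the product end of the path. The saddle point has C11-C4 measuring 2.23 Å at the saddle point. The forecast of 2.05 Å for C11-C4 lay 0.18 Å too short.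

A length needs a second measure beside it. Wiberg bond orders stem from GFN2-xTB. The forming bond stands at a C11-C4 bond order of 0.32 at the saddle point. The enamine part holds a C10-C4 bond order of 1.36 and an N5-C10 bond order of 1.38. The substrate side shows an N9-C11 bond order of 1.34. The acid group shows an O8-C3 bond order of 1.43.

Where does H8 sit? Its bond to nitrogen comes with an N9-H8 bond order of 0.81. In the optimised saddle point one reads N9-H8 measuring 1.05 Å in the transition structure, beside N9-H8 measuring 1.02 Å at the product end of the path.

What remains is the bond to oxygen. The reactant has H8-O8 measuring 0.98 Å at the path's reactant end. The saddle point has an H8-O8 bond order of 0.09 at the saddle point, with H8-O8 measuring 1.66 Å at the saddle. The guess of 1.18 Å for H8-O8 proved 0.48 Å too short. The potential stands in for ωB97M-V with def2-TZVPD. To agree with DFT on steps of this kind, the energy of the saddle point was lowered by three tenths of a kcal/mol.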